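The bonds to make and break can be read off `CC(C)O[CH2:8][C:4][O:2]C>>CC(C)O/[CH:8]=[CH:4]\[O:2]C`: H8-C4 forms and H8-C8 breaks. The step drawn here, read from left to right, is a 1,2-shift of hydrogen in a singlet carbene.

Start with what is on each carbon. C4 is drawn with two bonds, one to O2 and one to C8, and O2 carries a methyl group. C8 carries the isopropoxy group, a second hydrogen and H8. On the product side C4 holds the former H8, and C8-C4 rises to a double bond. H8 is the one atom that changes partners here. That leaves plain questions for the calculation. How long are the two bonds to H8 when it sits between the carbons? Where does the charge go? How high is the climb, and where does the step end?

The optimised transition structure has lengths of 1.38 Å for H8-C4 and 1.32 Å for H8-C8 at the transition state. For scale, the two ends of the path have H8-C8 at 1.11 Å at the reactant end of the path and H8-C4 at 1.09 Å at the product end of the path.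

Lengths are one yardstick, and bond orders are another: the bond orders are of Wiberg's kind, in the IAO basis and the charges are IAO charges, at B3LYP-D3(BJ)/def2-SVP. How far has each bond come? H8-C4 has covered 41% of the way to its product bond order at the transition state, and H8-C8 has covered 46% of the way to its product bond order. The two forming and breaking bonds have made 44% of their change in bond order on average. Where between reactant and product does this structure lie? This is a central transition state. Is there a stop on the way? The path has a single stage.

What about the rest of the frame? The calculation has a C8-C4 bond order of 1.37 at the transition state, beside an O2-C4 bond order of 1.23.

Now the charges as H8 crosses. C8 goes from -0.10 e on C8 at the reactant end of the path to -0.02 e on C8 at the transition state. C4 goes from -0.02 e on C4 at the reactant end of the path to -0.12 e on C4 at the transition state. H8 goes from 0.14 e on H8 at the reactant end of the path to 0.18 e on H8 at the transition state.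

Then the energies: unless the sentence names something else, read every energy as free energy (harmonic, 1 M) at ωB97M-V/def2-TZVP on geometries from B3LYP-D3(BJ)/def2-SVP in the gas phase and every barrier as measured from the minimum at the reactant end of the path. How high is the climb? The calculation gives a barrier of 12.8 kcal/mol in free energy (harmonic, 1 M) above the minimum at the reactant end of the path at ωB97M-V/def2-TZVP//B3LYP-D3(BJ)/def2-SVP in the gas phase. And where does the step end? The path closes with a reaction energy of -45.7 kcal/mol in free energy (harmonic, 1 M) between the minima at the two ends of the path at ωB97M-V/def2-TZVP//B3LYP-D3(BJ)/def2-SVP in the gas phase.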